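In `COC(=O)Oc1cccc([C:8]#[N+:4][S-:7])c1.Br[C:1]#[CH:9]>>COC(=O)Oc1cccc(-[c:8]2[n:4][s:7][cH:9][c:1]2Br)c1`, C8 carries an aryl ring, and that ring bears a carbonate group with a methyl end. C8 is joined to N4, and N4 to S7; N4 has the formal positive charge and S7 the formal negative one. In the other molecule, C1 carries the bromine and C9 carries a hydrogen, with a triple bond between them. Two bonds form, C8-C1 and S7-C9. The product holds a five-membered ring of three carbons, a nitrogen and a sulfur. As drawn, from left to right, this step is a 1,3-dipolar cycloaddition of a nitrile sulfide to an alkyne.

Where does the saddle point of this step come from? It and the minima on both sides were optimised at B3LYP-D3(BJ)/def2-SVP in the gas phase, and every other level here is a single point on those geometries. That leaves two questions open. What does each change of level do to the barrier at this one saddle point, and how high is the barrier at each level? Barriers are counted from the separated molecules; unless something else is named they are given in electronic energy, in the gas phase, at B3LYP-D3(BJ)/def2-SVP.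

Take the changes first, one basis set after another. One level has a basis set all its own. In electronic energy in the gas phase, the change from B3LYP-D3(BJ)/def2-SVP to B3LYP/6-31G(d)//B3LYP-D3(BJ)/def2-SVP raises the barrier, counted from the separated molecules, by 8.3 kcal/mol (this shift includes the effect of dropping the dispersion correction).

Two levels share the basis set of the geometry's own level. With the first of them, in electronic energy in the gas phase, the change from B3LYP-D3(BJ)/def2-SVP to PBE0-D3(BJ)/def2-SVP//B3LYP-D3(BJ)/def2-SVP moves the barrier, counted from the separated molecules, by 0.2 kcal/mol, which counts as about the same. With the second, in electronic energy in the gas phase, the change from B3LYP-D3(BJ)/def2-SVP to ωB97X-D/def2-SVP//B3LYP-D3(BJ)/def2-SVP raises the barrier, counted from the separated molecules, by 3.8 kcal/mol.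

The last two levels share one further basis set. With the first of this pair, in electronic energy in the gas phase, the change from B3LYP-D3(BJ)/def2-SVP to M06-2X/def2-TZVP//B3LYP-D3(BJ)/def2-SVP raises the barrier, counted from the separated molecules, by 5.8 kcal/mol. With the second, in electronic energy in the gas phase, the change from B3LYP-D3(BJ)/def2-SVP to ωB97M-V/def2-TZVP//B3LYP-D3(BJ)/def2-SVP raises the barrier, counted from the separated molecules, by 3.3 kcal/mol.

How high, then, is the barrier itself? The reference for all these changes is a barrier in electronic energy above the separated molecules at B3LYP-D3(BJ)/def2-SVP in the gas phase that comes to 7.5 kcal/mol. In the same order as before, the saddle point then has a barrier in electronic energy above the separated molecules at B3LYP/6-31G(d)//B3LYP-D3(BJ)/def2-SVP in the gas phase that comes to 15.9 kcal/mol. Next comes a barrier in electronic energy above the separated molecules at PBE0-D3(BJ)/def2-SVP//B3LYP-D3(BJ)/def2-SVP in the gas phase that comes to 7.4 kcal/mol. Then stands a barrier in electronic energy above the separated molecules at ωB97X-D/def2-SVP//B3LYP-D3(BJ)/def2-SVP in the gas phase that comes to 11.4 kcal/mol. The pair with the shared basis set opens with a barrier in electronic energy above the separated molecules at M06-2X/def2-TZVP//B3LYP-D3(BJ)/def2-SVP in the gas phase that comes to 13.3 kcal/mol. Its second member gives a barrier in electronic energy above the separated molecules at ωB97M-V/def2-TZVP//B3LYP-D3(BJ)/def2-SVP in the gas phase that comes to 10.8 kcal/mol.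

What remains is the step as a whole, from the two reactants to the product. The reference here is a reaction energy in electronic energy between the separate, relaxed molecules of the two sides at B3LYP-D3(BJ)/def2-SVP in the gas phase that comes to -83.5 kcal/mol. The same order of levels brings a reaction energy in electronic energy between the separate, relaxed molecules of the two sides at B3LYP/6-31G(d)//B3LYP-D3(BJ)/def2-SVP in the gas phase that comes to -76.7 kcal/mol. Next comes a reaction energy in electronic energy between the separate, relaxed molecules of the two sides at PBE0-D3(BJ)/def2-SVP//B3LYP-D3(BJ)/def2-SVP in the gas phase that comes to -93.4 kcal/mol. Then stands a reaction energy in electronic energy between the separate, relaxed molecules of the two sides at ωB97X-D/def2-SVP//B3LYP-D3(BJ)/def2-SVP in the gas phase that comes to -89.3 kcal/mol. The shared pair opens with a reaction energy in electronic energy between the separate, relaxed molecules of the two sides at M06-2X/def2-TZVP//B3LYP-D3(BJ)/def2-SVP in the gas phase that comes to -83.5 kcal/mol. The last entry is a reaction energy in electronic energy between the separate, relaxed molecules of the two sides at ωB97M-V/def2-TZVP//B3LYP-D3(BJ)/def2-SVP in the gas phase that comes to -90.9 kcal/mol.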